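Which number do I quote as the barrier of this step, when several are given for one saddle point?

Start with the bonds, and read them off the reaction as drawn: `C[N-:5][N+:7]#[C:6]C(F)(F)F.C[C:3](c1ncco1)=[O:2]>>C[N:5]1[N:7]=[C:6](C(F)(F)F)[O:2][C@@:3]1(C)c1ncco1`. C6-O2 forms and N5-C3 forms, so two new bonds join the two molecules. O2-C3 drops to a single bond. C6-N7 is drawn triple on the left and double on the right. N5 carries a methyl group, C6 carries the trifluoromethyl group, and C3 keeps its methyl group and its five-membered ring. The atoms N5, N7, C6, O2 and C3 close up into a new ring of five atoms.

As drawn, from left to right, this step is a 1,3-dipolar cycloaddition of a nitrile imine to a carbonyl group.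

That settles the structures, and the questions remain. How high is the saddle point between these two ends? High above what, exactly? And how does the answer depend on the choices behind it?

What follows is electronic energy at ωB97M-V/def2-TZVP on geometries from B3LYP-D3(BJ)/def2-SVP in the gas phase wherever nothing else is named, with each barrier counted from the separated molecules. For this step, the calculation reaches a barrier of 8.2 kcal/mol in electronic energy above the separated molecules at ωB97M-V/def2-TZVP//B3LYP-D3(BJ)/def2-SVP in the gas phase.

Now look at that zero. From where else can the count begin? The same saddle point also carries a barrier of 13.9 kcal/mol in electronic energy above the complex of the two partners at ωB97M-V/def2-TZVP//B3LYP-D3(BJ)/def2-SVP in the gas phase. Both numbers belong to one structure. The distance between the two zeros can also be stated with the method that made the geometries. Counted from the complex of the two partners the barrier in electronic energy at B3LYP-D3(BJ)/def2-SVP in the gas phase is 9.1 kcal/mol higher than counted from the separated molecules. Keep basis-set superposition in mind: with a double-zeta basis, partners that sit close use each other's basis functions, so the complex and the saddle point both come out a few kcal/mol too low relative to the separated molecules.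

Next, hold the geometries still and change the method. On the geometries optimised at B3LYP-D3(BJ)/def2-SVP, the saddle point's and those of the minima on both sides, the barrier in electronic energy above the separated molecules in the gas phase comes to 3.5 kcal/mol at B3LYP-D3(BJ)/def2-SVP, 10.8 kcal/mol at B3LYP/6-31G(d), 8.0 kcal/mol at PBE0-D3(BJ)/def2-TZVP and 8.2 kcal/mol at ωB97M-V/def2-TZVP. Two comparisons with the method behind the geometries are worth stating. Going from B3LYP-D3(BJ)/def2-SVP to B3LYP/6-31G(d)//B3LYP-D3(BJ)/def2-SVP, in electronic energy in the gas phase, raises the barrier, counted from the separated molecules, by 7.3 kcal/mol. Likewise, going from B3LYP-D3(BJ)/def2-SVP to PBE0-D3(BJ)/def2-TZVP//B3LYP-D3(BJ)/def2-SVP, in electronic energy in the gas phase, raises the barrier, counted from the separated molecules, by 4.5 kcal/mol.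

Last come the surroundings, with the molecules placed in a continuum: two models for each of two solvents. Going from the gas phase to a conductor-like polarizable continuum model of acetonitrile at B3LYP-D3(BJ)/def2-SVP, in electronic energy, raises the barrier, counted from the separated molecules, by 3.3 kcal/mol, and going from the gas phase to the SMD (solvation model based on density) continuum model of acetonitrile at B3LYP-D3(BJ)/def2-SVP, in electronic energy, raises the barrier, counted from the separated molecules, by 3.2 kcal/mol. In the same way, going from the gas phase to a conductor-like polarizable continuum model of toluene at B3LYP-D3(BJ)/def2-SVP, in electronic energy, raises the barrier, counted from the separated molecules, by 1.9 kcal/mol, and going from the gas phase to the SMD (solvation model based on density) continuum model of toluene at B3LYP-D3(BJ)/def2-SVP, in electronic energy, raises the barrier, counted from the separated molecules, by 2.0 kcal/mol.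

Every figure so far belongs to one saddle point and carries its own zero, method and medium. Where, then, does the step lead?

The step has a reaction energy in electronic energy between the minima at the two ends of the path at B3LYP-D3(BJ)/def2-SVP in the gas phase that comes to -40.1 kcal/mol. The path has a reaction energy in electronic energy between the minima at the two ends of the path at ωB97M-V/def2-TZVP//B3LYP-D3(BJ)/def2-SVP in the gas phase that comes to -50.2 kcal/mol.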